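Study note, reading the drawing group by group: in `C/[CH:1]=[N+:9](/C)[O-:7]` C1 bears a methyl group and a hydrogen, and N9 bears a methyl group and the oxygen O7; in `COC(=O)[C:6](C(F)(F)F)=[O:5]` C6 bears a trifluoromethyl group and a methoxycarbonyl group, besides its double bond to O5. The product side is `COC(=O)[C@:6]1(C(F)(F)F)[O:7][N:9](C)[C@@H:1](C)[O:5]1`.

The step drawn here, read from left to right, is a 1,3-dipolar cycloaddition of a nitrone to a carbonyl group.

The left side has two molecules and the right side has one. In the nitrone, the two methyl groups stand on opposite sides of the double bond C1-N9, as drawn. The three atoms C1, N9 and O7 are the part of this molecule that reacts, with a formal plus charge drawn on N9 and a formal minus charge on O7. Its partner brings the two atoms C6 and O5 of the reacting carbonyl group. Two bonds form: C1-O5 joins the nitrone carbon to the carbonyl oxygen, and O7-C6 joins the nitrone oxygen to the carbonyl carbon. C1-N9 drops to a single bond, and O5-C6 drops to a single bond. The product is neutral at every atom, with both formal charges gone. The two new bonds close a ring of five atoms, running C6, O7, N9, C1, O5 and back to C6. C6 ends up carrying the two ring oxygens, O5 and O7. The product drawing gives C1 and C6 each a defined configuration.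

In this class two molecules become one; geometries, harmonic frequencies and energies are all computed at B3LYP-D3(BJ)/def2-SVP in the gas phase; each reaction energy is the difference between the separate, relaxed molecules of the two sides: what the product side has, less what the reactant side has; each species counts as an ideal gas at 1 atm, 298.15 K. For this step the calculation gives a reaction energy of -24.7 kcal/mol in electronic energy and of -6.3 kcal/mol in free energy: its correction is +18.4 kcal/mol. By itself the entropy term is +16.0 kcal/mol: of two molecules' translation and rotation only one molecule's is left in the product; the remaining +2.4 kcal/mol of the correction comes from zero-point energy and thermal enthalpy. Taking every class together, over 22,021 computed steps in which two molecules become one, none larger than 28 non-hydrogen atoms, around a median of +18.1 kcal/mol, four in five of the corrections lie from +16.1 kcal/mol to +19.7 kcal/mol; for a similar step of a class not counted here: add 18.1 kcal/mol to its electronic reaction energy; margin 2.0 kcal/mol. The margin is too narrow for some kinds of joining, though, whose correction is only about 15 kcal/mol. In this class by itself 36 steps are counted: a median correction of +18.1 kcal/mol, with four in five from +17.3 kcal/mol to +18.7 kcal/mol; this step's own correction lies inside that range. The reaction energy in free energy of a further step of this class is estimated by its electronic reaction energy plus 18.1 kcal/mol, the margin being 0.8 kcal/mol (how far that range reaches from its median); such a margin covers the correction alone and says nothing of how accurate either reaction energy is. On this step the coarser rule gives -6.6 kcal/mol against -6.3 kcal/mol computed: 0.3 kcal/mol apart, inside the coarser rule's margin of 2.0 kcal/mol. With the class known, -24.7 kcal/mol plus 18.1 kcal/mol comes to -6.6 kcal/mol, which leaves 0.3 kcal/mol to the computed -6.3 kcal/mol, inside the class's margin of 0.8 kcal/mol; here the two rules come equally near.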